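The same two molecules can join in two ways: `Br[C:9]#[N+:1][O-:8]`, a nitrile oxide with bromine on C9, and `c1ccc([C:6]2=[CH:3]CCC2)nc1`, a cyclopentene that carries a pyridine ring on C6. In the nitrile oxide, the atoms C9, N1 and O8 are linked in a chain, with a positive formal charge on N1 and a negative one on O8. In the cyclopentene, C6 and C3 share the double bond of the ring; C6 holds the pyridine ring and C3 holds a hydrogen. The two end atoms of the chain, C9 and O8, each take a new partner, and the double bond offers exactly two: C6 and C3. Only two pairings exist.

Path 2 makes this pairing: `Br[C:9]#[N+:1][O-:8].c1ccc([C:6]2=[CH:3]CCC2)nc1>>Br[C:9]1=[N:1][O:8][C@H:3]2CCC[C@@:6]12c1ccccn1`. Here C9-C6 forms and O8-C3 forms, and the carbon with the pyridine ring is bonded to C9 in the product. Path 1 makes the crossed pairing: `Br[C:9]#[N+:1][O-:8].c1ccc([C:6]2=[CH:3]CCC2)nc1>>Br[C:9]1=[N:1][O:8][C@@:6]2(c3ccccn3)CCC[C@@H:3]12`. Here C9-C3 forms and O8-C6 forms, and the carbon with the pyridine ring is bonded to O8 in the product. Both products contain a new five-membered ring of C9, N1, O8, C3 and C6, fused to the original five-membered ring along C6-C3, which drops to a single bond. In both, the formal charges are gone, N1 is doubly bonded to C9, and the bromine stays on C9. The two products are regioisomers, with the chain attached to the alkene carbons the other way round.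

Bond orders are Wiberg bond orders in the IAO basis, at B3LYP-D3(BJ)/def2-SVP. With that measure in place, three questions stand open. How long are the new bonds at each transition state, and what share of their change in bond order have they made there? How high is each barrier? And what sets the two transition states apart?

Take path 2. The reacting atoms at its saddle point form a ring of five atoms, and the optimised structure has C9-C6 at 2.30 Å and O8-C3 at 2.35 Å at the transition state of path 2. As for progress, the two forming bonds have made 23% of their change in bond order on average. Path 1 also has a ring of five reacting atoms at its saddle point. Its optimised structure shows C9-C3 at 2.25 Å and O8-C6 at 2.57 Å at the transition state of path 1. On the same measure, the two forming bonds have made 20% of their change in bond order on average.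

With both structures in view, the height of each barrier is the next matter. The level is ωB97M-V/def2-TZVP//B3LYP-D3(BJ)/def2-SVP in the gas phase, the energies are given in electronic energy and a barrier is counted from the separated molecules, unless something else is named. The barrier in electronic energy above the separated molecules at ωB97M-V/def2-TZVP//B3LYP-D3(BJ)/def2-SVP in the gas phase on path 2, 7.9 kcal/mol, and that on path 1, 7.0 kcal/mol, are about the same. Put as a gap, the barrier in electronic energy above the separated molecules at ωB97M-V/def2-TZVP//B3LYP-D3(BJ)/def2-SVP in the gas phase of path 1 and that of path 2 lie 0.9 kcal/mol apart, which counts as about the same. Path 1 and path 2 lie too close to name a winner.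

What, then, sets the two transition states apart? One quantity to compare is the synchronicity: the synchronicity at the transition state of path 2, 0.96, is larger than that at the transition state of path 1, 0.72. Another is the progress of the new bonds: the mean share of their change in bond order that the two forming bonds have made at the transition state of path 2, 23%, and that at the transition state of path 1, 20%, are about the same. As to where each saddle point lies on its path, the transition state is early in both paths. The two products differ as well, in the pairing set out at the start. The reaction energy in electronic energy between the separate, relaxed molecules of the two sides at ωB97M-V/def2-TZVP//B3LYP-D3(BJ)/def2-SVP in the gas phase on path 1, -62.7 kcal/mol, is lower than that on path 2, -59.5 kcal/mol. One pair of barriers remains to be set beside the first pair: the barrier in electronic energy above the separated molecules at B3LYP-D3(BJ)/def2-SVP in the gas phase on path 1, 1.6 kcal/mol, is lower than that on path 2, 3.2 kcal/mol.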